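Groups next to the reacting atoms, as drawn in `[N-:8]=[N+:7]=[O:9].CC(C)O[CH:1]=[C:4](C)C>>CC(C)O[C@H:1]1[O:9][N:7]=[N:8][C:4]1(C)C`: C1 carries the isopropoxy group through its oxygen, plus one hydrogen, while C4 carries two methyl groups and no hydrogen. In the other molecule the atoms run N8, N7, O9 in a line, with N7 in the middle, a formal negative charge on N8 and a formal positive charge on N7.

Reading across the arrow, O9 ends up on C1 and N8 ends up on C4. O9-C1 and N8-C4 are the two bonds that form. C1-C4 drops to a single bond, and O9-N7 drops to a single bond. The product is a five-membered ring of C1, O9, N7, N8 and C4, and the drawing has lost both formal charges.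

As drawn, from left to right, this step is a 1,3-dipolar cycloaddition of nitrous oxide to an alkene.

The saddle point and the minima on both sides were optimised at B3LYP-D3(BJ)/def2-SVP. At the saddle point the reacting atoms form a ring of five atoms.

Open questions for later me: how high is the barrier, how far does that number differ from level to level, and what does each level give for the reaction energy on these same structures?

Unless something else is named, barriers are counted from the separated molecules and given in electronic energy, in the gas phase, at B3LYP-D3(BJ)/def2-SVP. On the optimised structures the step has a 19.5 kcal/mol barrier at B3LYP-D3(BJ)/def2-SVP in the gas phase, in electronic energy, above the separated molecules. Across the arrow the calculation has a reaction energy of -12.8 kcal/mol at B3LYP-D3(BJ)/def2-SVP in the gas phase, in electronic energy, between the separate, relaxed molecules of the two sides.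

Every other level here is a single point on those structures, and I take them by name. Next in line is B3LYP-D3(BJ)/def2-TZVP. That single point yields a 22.8 kcal/mol barrier at B3LYP-D3(BJ)/def2-TZVP//B3LYP-D3(BJ)/def2-SVP in the gas phase, in electronic energy, above the separated molecules. For the two sides of the arrow it yields a reaction energy of -8.3 kcal/mol at B3LYP-D3(BJ)/def2-TZVP//B3LYP-D3(BJ)/def2-SVP in the gas phase, in electronic energy, between the separate, relaxed molecules of the two sides. With B3LYP-D3(BJ)/def2-SVP as the reference, B3LYP-D3(BJ)/def2-TZVP//B3LYP-D3(BJ)/def2-SVP gives a barrier, counted from the separated molecules, that is 3.3 kcal/mol higher, in electronic energy in the gas phase.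

Now a pair that shares a name and differs in basis set, kept side by side. The step comes out with a 23.5 kcal/mol barrier at M06-2X/6-31G(d)//B3LYP-D3(BJ)/def2-SVP in the gas phase, in electronic energy, above the separated molecules, and its two sides with a reaction energy of -23.4 kcal/mol at M06-2X/6-31G(d)//B3LYP-D3(BJ)/def2-SVP in the gas phase, in electronic energy, between the separate, relaxed molecules of the two sides. With B3LYP-D3(BJ)/def2-SVP as the reference, M06-2X/6-31G(d)//B3LYP-D3(BJ)/def2-SVP gives a barrier, counted from the separated molecules, that is 4.0 kcal/mol higher, in electronic energy in the gas phase.

Its partner in the pair assigns the same saddle point a 24.1 kcal/mol barrier at M06-2X/6-311+G(d,p)//B3LYP-D3(BJ)/def2-SVP in the gas phase, in electronic energy, above the separated molecules. The two sides of the arrow receive a reaction energy of -19.9 kcal/mol at M06-2X/6-311+G(d,p)//B3LYP-D3(BJ)/def2-SVP in the gas phase, in electronic energy, between the separate, relaxed molecules of the two sides. With B3LYP-D3(BJ)/def2-SVP as the reference, M06-2X/6-311+G(d,p)//B3LYP-D3(BJ)/def2-SVP gives a barrier, counted from the separated molecules, that is 4.6 kcal/mol higher, in electronic energy in the gas phase.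

One name remains, ωB97X-D/6-311+G(d,p). Its single point gives the step a 24.3 kcal/mol barrier at ωB97X-D/6-311+G(d,p)//B3LYP-D3(BJ)/def2-SVP in the gas phase, in electronic energy, above the separated molecules, along with a reaction energy of -16.3 kcal/mol at ωB97X-D/6-311+G(d,p)//B3LYP-D3(BJ)/def2-SVP in the gas phase, in electronic energy, between the separate, relaxed molecules of the two sides. With B3LYP-D3(BJ)/def2-SVP as the reference, ωB97X-D/6-311+G(d,p)//B3LYP-D3(BJ)/def2-SVP gives a barrier, counted from the separated molecules, that is 4.8 kcal/mol higher, in electronic energy in the gas phase.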